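What happens to the bonds in `COC(=O)[C:7]1=[CH:6][C@@H:10]2[C:5](=O)[O:8][C@H:2]1[C:11](C)=[C:3]2SC>>COC(=O)[c:7]1[cH:6][cH:10][c:3](SC)[c:11](C)[cH:2]1.O=[C:5]=[O:8]`, and what margin does its class call for on a further step?

Two bonds have to break, C10-C5 and C2-O8, and no bond forms between atoms that stand apart in the reactant. The step drawn here, read from left to right, is a retro-Diels-Alder loss of carbon dioxide from the bicyclic adduct of a 2-pyrone and an alkyne.

The reactant is a bicycle whose two bridgeheads are C10 and C2, each carrying one hydrogen. Three bridges of two atoms link them, and any two of the bridges make a six-membered ring. One bridge is C6 and C7, joined by a double bond, with C6 bonded to C10 and C7 bonded to C2; C6 bears a hydrogen and C7 the methyl ester group. The second is C3 and C11, also joined by a double bond; C3, bonded to C10, bears a methylthio group, and C11, bonded to C2, bears a methyl group. The third is the lactone link: C5 is bonded to C10, carries a carbonyl oxygen and is bonded to O8, which is bonded to C2.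

The product side holds two molecules. One is carbon dioxide, `O=[C:5]=[O:8]`, built from C5, O8 and the carbonyl oxygen, and O8-C5 rises to a double bond. The other is the benzene `COC(=O)[c:7]1[cH:6][cH:10][c:3](SC)[c:11](C)[cH:2]1`, whose ring runs through C7, C6, C10, C3, C11 and C2. C10-C6, C10-C3, C7-C2 and C2-C11 gain double-bond character in that ring. On it, C7 and C3 stand para to each other, and the methyl group on C11 is ortho to the methylthio group.

The energies are electronic, in the gas phase; each reaction energy is taken between the separate, relaxed molecules of the two sides; only the level of the energy changes: the geometries are those of B3LYP-D3(BJ)/def2-SVP. The reaction energy of this step is -45.3 kcal/mol at M06-2X/def2-TZVP, -41.9 kcal/mol at ωB97M-V/def2-TZVP; that is a shift of +3.4 kcal/mol. In this class, with 367 steps counted, the shift has its median at +2.7 kcal/mol; +2.4 kcal/mol to +3.2 kcal/mol holds eight of ten; among those counted, this step lies over that span. With a further step of this class in hand, add 2.7 kcal/mol to the value at M06-2X/def2-TZVP, and the result estimates its reaction energy at ωB97M-V/def2-TZVP, allowing 0.5 kcal/mol, as far as that span reaches from the median; the margin is on the shift between the two levels alone, not on how accurate either level is. For this step the rule yields -45.3 kcal/mol plus 2.7 kcal/mol, that is -42.6 kcal/mol, where ωB97M-V/def2-TZVP gives -41.9 kcal/mol, 0.7 kcal/mol away, outside the margin.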